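The forecaster thought of two ketenes at once: each central carbon should be highly electrophilic, and each terminal carbon should carry the electron-rich end of the cumulated system.

As drawn, from left to right, this step is a [2+2] cycloaddition of two ketenes to a cyclobutane-1,3-dione. Partner A is `O=[C:2]=[CH:7]Cl`, which bears C2 and C7, and partner B is `O=[C:5]=[CH:3]F`, which bears C3 and C5.

What can be read from the drawings alone? C7 carries the chlorine and one hydrogen, C3 carries the fluorine and one hydrogen, and C2 and C5 are the central carbons, each double-bonded to its oxygen. The new bonds are C7-C5 and C2-C3, while C7-C2 and C3-C5 drop to single bonds. The product holds a four-membered ring of carbons with two carbonyl groups opposite each other.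

The drawings leave open how the two new bonds share the work, and that has to be asked first. The forecaster reasoned that a terminal carbon should attack the central carbon of the partner. The second bond would then close behind it, at the remaining cation-like central carbon. Which bond would lead? The forecaster argued that fluorine on C3 should donate strongly through its lone pairs and make C3 the better nucleophile, which is probably mistaken, since such donation pushes π density toward the far carbon, C5. It reasoned that chlorine on C7 would be the weaker donor and would leave C2 the more electrophilic centre. C2-C3 should therefore be the well-developed bond at the transition state, and C7-C5 should stay behind at a longer distance.

And the height of the pass? The forecaster reasoned that bending two cumulated systems and building the ring should be costly. It thought the halogens would help a little by polarizing the partners, but it also thought fluorine would stiffen its own ketene. The forecaster judged the barrier by balancing these effects. Where on the path should the saddle point then lie? The forecaster pictured one bond nearly formed and the other far from closure, and it concluded that the transition state would be central.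

Those claims need numbers, and the energies come first, with their terms stated: what follows is electronic energy at ωB97M-V/def2-TZVP on geometries from B3LYP-D3(BJ)/def2-SVP in the gas phase wherever nothing else is named, with each barrier counted from the separated molecules. How far apart do the two ends of the step lie? The calculation gives a reaction energy of -37.7 kcal/mol in electronic energy between the separate, relaxed molecules of the two sides at ωB97M-V/def2-TZVP//B3LYP-D3(BJ)/def2-SVP in the gas phase. How high is the pass, and how much does that height depend on the method? Keeping the structures of the saddle point and of the minima on both sides as B3LYP-D3(BJ)/def2-SVP gave them, the barrier in electronic energy above the separated molecules in the gas phase is 4.3 kcal/mol at B3LYP-D3(BJ)/def2-SVP, 7.8 kcal/mol at B3LYP/6-31G(d), 7.2 kcal/mol at B3LYP-D3(BJ)/def2-TZVP, 9.5 kcal/mol at ωB97X-D/6-311+G(d,p) and 10.5 kcal/mol at ωB97M-V/def2-TZVP. The blind forecast of 27.0 kcal/mol for the barrier in electronic energy above the separated molecules at ωB97M-V/def2-TZVP//B3LYP-D3(BJ)/def2-SVP in the gas phase lies 16.5 kcal/mol over the calculated value.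

The distances come next, one bond at a time. The optimised transition state has a C7-C5 distance of 1.72 Å at the transition state. The forecast of 2.50 Å for C7-C5 is 0.78 Å longer than the calculated value. The other pair of carbons shows a C2-C3 distance of 2.95 Å. The forecast of 1.90 Å for C2-C3 is 1.05 Å shorter than the calculated value. What scale do those distances belong on? The scale comes from a C7-C5 distance of 1.55 Å at the product end of the path and a C2-C3 distance of 1.55 Å.

Which way do electrons have to go between the two molecules? The frontier orbitals are the place to ask. The gap from the HOMO of partner A to the LUMO of partner B at B3LYP-D3(BJ)/def2-SVP, 4.3 eV, and the gap from the HOMO of partner B to the LUMO of partner A at B3LYP-D3(BJ)/def2-SVP, 4.4 eV, are about the same. What passes between the partners on the way up is a matter of charge, and the terms need stating here too: the charges are IAO charges and the bond orders are of Wiberg's kind, in the IAO basis, at B3LYP-D3(BJ)/def2-SVP. Partner A has given up 0.36 e of charge at the transition state, and partner B has taken up 0.36 e of charge at the transition state.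

How much bonding do the distances carry? The new contacts appear as C7-C5 with a bond order of 0.62 at the transition state and C2-C3 with a bond order of 0.11. The bonds that each ketene brings along stand as C7-C2 with a bond order of 1.25 and C3-C5 with a bond order of 1.46. How far has each new bond travelled toward its final value? C7-C5 has covered 67% of the way to its product bond order, and C2-C3 has covered 12% of the way to its product bond order. The calculation adds a synchronicity of 0.31 at the transition state. The two forming bonds have made 40% of their change in bond order on average at the transition state. There remains the place of the transition state on the path: the blind forecast that the transition state would be central does not hold: this is an early transition state.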